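How high is the barrier of the step drawn below, and how long are its two breaking bonds at the transition state?

The step as drawn is `COc1nc(nc(c1)OC)[C@H](c1ccccc1NS(C)(=O)=O)[OH:9].c1(N(C)C)cc[n+:2](cc1)[C:3](C)=O.C(C)(C)C([O-:6])=O>>O=[C:3](C)[O:9][C@@H](c1c(NS(C)(=O)=O)cccc1)c1nc(cc(OC)n1)OC.O=C([OH:6])C(C)C.c1c(cc[n:2]c1)N(C)C`.

Three species stand on the left. The substrate is a secondary alcohol: O9 carries H9 and is bonded to a carbon that also bears a pyrimidine ring with two methoxy groups and a benzene ring with a methanesulfonamide group. The acetyl dimethylaminopyridinium is a cation: its ring nitrogen N2 carries the formal positive charge and is bonded to the acetyl carbon C3, and a dimethylamino group stands on the ring opposite N2. The isobutyrate is an anion with the formal negative charge on O6. On the right, O9 is bonded to C3 in the acetate ester of the substrate, the former H9 is bonded to O6 in isobutyric acid, and N2 is the neutral ring nitrogen of dimethylaminopyridine. So O9-C3 forms, H9-O6 forms, C3-N2 breaks and O9-H9 breaks.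

What happens here is an acyl transfer from an acyl pyridinium ion to an alcohol, with a carboxylate taking the proton.

The forecaster was shown the structures, the changing bonds, the method and what was asked, and no number. The forecaster pictured the reactants in the gas phase as a tight ion pair. It reasoned that this pair would be strongly stabilised, and that the barrier would be measured from that well. The forecaster thought that the pyrimidine ring would make O9 a weaker nucleophile. Reorganising the ion pair and twisting the acetyl group out of the ring plane should cost energy as well. From these costs the forecaster inferred one figure for the barrier. For the transition state the forecaster expected a stretched C3-N2 bond, because the ring nitrogen would be leaving as charge built on the carbonyl. It expected O9-H9 to be extended with the proton in flight, because nucleophilic attack would demand deprotonation and the carboxylate would be a strong base in the gas phase.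

The neural network potential OrbMol v2 supplied both geometries and energies. The potential imitates ωB97M-V/def2-TZVPD. Each electronic energy includes a correction from a small network trained on related steps at the potential's target DFT level. Counting starts at the minimum on the reactant side, with gas-phase electronic energy; at the reactant end the molecules lie together as a single complex.

For the overall step the calculation finds a -5.6 kcal/mol reaction energy between the two end minima, the products staying together as one complex. The height of the saddle point comes out as a 13.9 kcal/mol barrier. The blind forecast of 11.0 kcal/mol for the barrier proved 2.9 kcal/mol too low. The barrier starts from one arrangement and conformer of the partners, and a lower one is not ruled out.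

Bond orders are Wiberg's, from GFN2-xTB. For the two bonds that form, the transition state carries an O9-C3 bond order of 0.34 in the transition state and an H9-O6 bond order of 0.71. The two bonds that break carry a C3-N2 bond order of 0.83 and an O9-H9 bond order of 0.13.

In the optimised structures, the alcohol oxygen and the acetyl carbon show O9-C3 of length 1.97 Å at the transition state and an O9-C3 distance of 1.37 Å at the end of the path. The proton and the carboxylate oxygen show H9-O6 measuring 1.03 Å at the saddle and an H9-O6 distance of 0.98 Å at the path's end. The bond to the ring nitrogen has C3-N2 measuring 1.46 Å at the path's reactant end and a C3-N2 distance of 1.52 Å in the transition structure. The forecast of 1.85 Å for C3-N2 was 0.33 Å too long. Then comes the hydroxyl bond, with an O9-H9 length of 1.03 Å at the start of the path and an O9-H9 distance of 1.55 Å at the saddle. The forecast of 1.25 Å for O9-H9 lay 0.30 Å too short. Electronic energies contain no zero-point energy, while a hydrogen moves in this step. The drawing leaves out a hydrogen bond from a hydrogen on nitrogen of the substrate that stays on its atom to O9, present at the start and at the transition state. At the end of this path the pyridine has left the carbon; a shallow tetrahedral adduct on the way is not ruled out at the reference level.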